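A: In `CO[C:2](=[O:8])[N:7](C)[Si:1](C)(C)C>>CO/[C:2]([O:8][Si:1](C)(C)C)=[N:7]\C`, Si1-O8 has to form and Si1-N7 has to break.

B: Those are the two bonds that appear and vanish in the drawing. What does the rest of the skeleton do?

A: Read the reactant from the methoxy end: a methyl group on oxygen, that oxygen on C2, C2 double-bonded to O8 and single-bonded to N7, and N7 carrying a methyl group and the trimethylsilyl group. In the product, C2 still bears the methoxy group, O8 carries the trimethylsilyl group, and N7 keeps its methyl group. So N7-C2 rises to a double bond and C2-O8 drops to a single bond.

B: Which group travels, then, and between which atoms?

A: The trimethylsilyl group travels. N7 and O8 are both bonded to C2, so Si1 passes between two atoms attached to the same carbon.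

B: And how do the neighbours of each atom read on the two sides?

A: Si1 has four neighbours on both sides: three methyl carbons and one further atom, N7 in the reactant and O8 in the product. N7 has three neighbours in the reactant and two in the product. O8 has one neighbour in the reactant and two in the product.

B: Does anything enter or leave?

A: Both sides hold the same atoms, so the reaction is an isomerisation, and neither structure holds a ring. All four bonds change in the same step.

B: How high does that step stand?

A: No structure was relaxed in a solvent: each number there rests on single points at the gas-phase geometries and is set against the gas phase; energies are electronic, at B3LYP-D3(BJ)/def2-SVP, the barrier counted from the minimum at the reactant end of the path; 0.5 kcal/mol or less counts as about the same. The calculation finds a barrier of 24.0 kcal/mol in the gas phase.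

B: In acetonitrile the conductor-like model raises the barrier by 1.1 kcal/mol and SMD raises it by 0.5 kcal/mol: the second counts as about the same as in the gas phase.

A: In toluene the conductor-like model raises the barrier by 0.6 kcal/mol and SMD raises it by 0.1 kcal/mol: the second counts as about the same as in the gas phase.

B: In the conductor-like model the barrier comes out about the same in acetonitrile and in toluene: 0.5 kcal/mol apart.

A: The charges are IAO charges.

B: Si1 is the silicon of the trimethylsilyl group, N7 the nitrogen, C2 the carbonyl carbon and O8 the carbonyl oxygen; at them Si1-O8 forms, Si1-N7 breaks, N7-C2 rises to a double bond and C2-O8 drops to a single bond.

A: Signs aside, the labelled atoms bear about as much charge at the transition state as at the reactant end of the path. In every 100 steps computed alike whose labelled atoms bear about as much charge, signs aside, at the transition state, acetonitrile in the conductor-like model lowers the barrier in 48, raises it in 17 and leaves it about the same in 35: this step belongs to the 17 with the higher barrier; in SMD acetonitrile leaves this step's barrier about the same.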